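`C/[N:4]=[C:2](\CC#N)[O:8][c:1]1ccccc1`

What does replacing the cyanomethyl group on C2 by a dimethoxymethyl group do to the barrier of the shift of the phenyl ring from O8 to N4?

In both reactants the ipso carbon C1 of the phenyl ring is bound to O8, O8 is bound to C2, and C2 carries a double bond to N4, which bears a methyl group. The cyanomethyl reaction is `C/[N:4]=[C:2](\CC#N)[O:8][c:1]1ccccc1>>C[N:4]([C:2](CC#N)=[O:8])[c:1]1ccccc1`, and the dimethoxymethyl reaction is `COC(OC)/[C:2](=[N:4]\C)[O:8][c:1]1ccccc1>>COC(OC)[C:2]([N:4](C)[c:1]1ccccc1)=[O:8]`. In both, C1-N4 forms and C1-O8 breaks, while O8-C2 rises to a double bond and C2-N4 drops to a single bond. The group that varies stands on C2, the atom joined to both O8 and N4. In the cyanomethyl member a methylene carbon separates C2 from the cyano group. In the dimethoxymethyl member the carbon bound to C2 bears two methoxy groups.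

The forecaster pictured positive charge building on the N4-C2-O8 fragment at the transition state. The forecaster reasoned that a group pulling electron density from C2 would make N4 a weaker nucleophile and would raise the barrier. It reasoned that two oxygens on the carbon bound to C2 would pull harder than a cyano group that it mistakenly placed one carbon further away; in fact the cyano group also stands on the carbon bound to C2. The forecaster expected the many rotamers of the dimethoxymethyl member to give a comfortable lowest minimum and expected its contacts to be partly lost at the transition state. The forecaster concluded that the cyanomethyl member would have the lower barrier, and it guessed the size of the gap.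

Barriers are counted from the reactant at its lowest located minimum; unless something else is named they are given in electronic energy, in the gas phase, at ωB97M-V/def2-TZVP//B3LYP-D3(BJ)/def2-SVP. As to the order of the two members, the blind forecast that the cyanomethyl member would have the lower barrier does not hold: the barrier in electronic energy above the reactant at its lowest located minimum at ωB97M-V/def2-TZVP//B3LYP-D3(BJ)/def2-SVP in the gas phase for the cyanomethyl member, 43.9 kcal/mol, is higher than that for the dimethoxymethyl member, 41.6 kcal/mol. The blind forecast of 2.0 kcal/mol for the gap by which the cyanomethyl member would lie below the other, both barriers taken in electronic energy above the reactant at its lowest located minimum at ωB97M-V/def2-TZVP//B3LYP-D3(BJ)/def2-SVP in the gas phase, came out 4.3 kcal/mol too large. For the change on C2, the barrier in electronic energy above the reactant at its lowest located minimum at ωB97M-V/def2-TZVP//B3LYP-D3(BJ)/def2-SVP in the gas phase of the dimethoxymethyl member lies 2.3 kcal/mol below that of the cyanomethyl member.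

The next matter is the transition state of each member. Both bonds at C1 are to be inspected: C1-N4, which forms, and C1-O8, which breaks. The charges are IAO charges and the bond orders are of Wiberg's kind, in the IAO basis, at B3LYP-D3(BJ)/def2-SVP. Set side by side, the two members are about the same in the share of its change in bond order that C1-N4 has made, the share of its change in bond order that C1-O8 has made, the charge on C1, the charge on O8 and the charge on N4, all at the transition state. On the position of the saddle point, the transition state is central in both members.

The step ends with C2 double-bonded to O8 and with N4 carrying the methyl group and the phenyl ring. The reaction energy in electronic energy between the separate, relaxed molecules of the two sides at ωB97M-V/def2-TZVP//B3LYP-D3(BJ)/def2-SVP in the gas phase for the cyanomethyl member, -21.1 kcal/mol, is lower than that for the dimethoxymethyl member, -19.7 kcal/mol. Finally, for the same two members, the barrier in electronic energy above the reactant at its lowest located minimum at B3LYP-D3(BJ)/def2-SVP in the gas phase for the dimethoxymethyl member, 41.1 kcal/mol, is lower than that for the cyanomethyl member, 42.5 kcal/mol.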